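The bonds to be made and broken are read off the reaction as drawn: `C[C:9](=[O:6])[N-:4][N+:1]#[C:7]c1cccc(C(F)(F)F)c1>>C[c:9]1[o:6][c:7](-c2cccc(C(F)(F)F)c2)[n:1][n:4]1`. As drawn, from left to right, this step is a ring closure of an N-acyl nitrile imine to a 1,3,4-oxadiazole. One bond forms, C7-O6, and no bond breaks outright; the remaining changes are changes of drawn bond order. The reactant is an open chain with no net charge. At one end a methyl group stands on the carbonyl carbon C9, which is double-bonded to O6 and single-bonded to N4. N4 bears the formal negative charge and is bonded to N1, which bears the formal positive charge. N1 is triple-bonded to C7, the other end of the chain, and C7 carries a benzene ring with a trifluoromethyl group meta to the point of attachment. The new bond links O6 of the carbonyl group to C7, the carbon of the triple bond. C9-O6 drops to a single bond. N4-C9 rises to a double bond. C7-N1 drops to a double bond. The product is a neutral five-membered ring of O6, C7, N1, N4 and C9, with both formal charges gone and O6 bonded to C7 and C9. A barrier is counted from the reactant at its lowest located minimum; the level is B3LYP-D3(BJ)/def2-SVP throughout, and the kind of energy is electronic; the structures are the gas-phase ones throughout, and a solvent model is laid on them in single-point calculations. In the gas phase this step's barrier is 6.0 kcal/mol; in a conductor-like polarizable continuum model of toluene it is 6.7 kcal/mol; the shift with the change of medium is +0.7 kcal/mol. Across the 134 steps counted in this class, this change of medium moves the barrier by +0.8 kcal/mol in the median; +0.3 kcal/mol to +1.0 kcal/mol covers eight of ten steps; this step is one of the counted; it lies within that span. For a further step that belongs to this class, to get the barrier in the conductor-like model of toluene, add 0.8 kcal/mol to the one in the gas phase, plus or minus 0.5 kcal/mol, the span's greatest distance from the median; such a margin leaves the continuum model's own error aside; at 0.5 kcal/mol the margin is over half of the median's 0.8 kcal/mol: the rule says which way the barrier shifts rather than how far. Worked through for this step, 6.0 kcal/mol plus 0.8 kcal/mol equals 6.8 kcal/mol; in the conductor-like model of toluene the calculation finds 6.7 kcal/mol, and that leaves 0.1 kcal/mol, inside the margin; without the 0.8 kcal/mol of the rule the gap is 0.7 kcal/mol.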